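`CCOC(=O)[C:4]1=[CH:5][S:1][C:6](C)(C)[CH:2]=[CH:9]1`

Let us begin with what both reactions share. On the board we draw a six-membered ring of S1, C5, C4, C9, C2 and C6, with two methyl groups on C6 and double bonds at C4-C5 and C2-C9. Here is the step as drawn for the ethoxycarbonyl member: `CCOC(=O)[C:4]1=[CH:5][S:1][C:6](C)(C)[CH:2]=[CH:9]1>>CCOC(=O)/[C:4]([CH:5]=[S:1])=[CH:9]/[CH:2]=[C:6](C)C`. The ethyl member starts from `CCC1=CSC(C)(C)C=C1` and opens in the same way.

Reading the drawing, S1-C6 breaks and the ring opens to a chain. S1-C5 rises to a double bond, C6-C2 rises to a double bond, and C9-C4 rises to a double bond. Meanwhile C4-C5 drops to a single bond, and C2-C9 drops to a single bond.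

One thing differs: the group on C4, an ethyl group in one member and an ethoxycarbonyl group in the other. C4 is neither end of the breaking bond and is bonded to neither end. C5 stands between it and S1, and C9 and C2 stand between it and C6. C4 does carry two of the bonds whose order changes, C4-C5 and C9-C4.

We have a few things to ask. What does this swap on C4 do to the barrier? How far has S1-C6 come at the saddle point in each member? What charges sit on the two ends of that bond? And where does each step end?

Let us fix our terms for the energies: the level here is ωB97M-V/def2-TZVP//B3LYP-D3(BJ)/def2-SVP in the gas phase and the kind of energy electronic energy, save where another is named; a barrier is measured from the reactant at its lowest located minimum. Turning to the barrier, going from the ethyl member to the ethoxycarbonyl member lowers the barrier in electronic energy above the reactant at its lowest located minimum at ωB97M-V/def2-TZVP//B3LYP-D3(BJ)/def2-SVP in the gas phase by 2.0 kcal/mol, from 32.9 kcal/mol to 30.9 kcal/mol.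

Now we look at the saddle point of each member. For what comes next, bond orders are Wiberg bond orders in the IAO basis and charges are IAO charges, at B3LYP-D3(BJ)/def2-SVP. S1-C6 is the one bond drawn as breaking, and we take it up now. Setting the two members side by side, the share of its change in bond order that S1-C6 has made at the transition state of the ethoxycarbonyl member, 80%, is larger than that at the transition state of the ethyl member, 74%. On the position along the path, the transition state is late in both members.

We move on to S1 and C6 themselves, where the two members are about the same in the charge on S1 and the charge on C6, all at the transition state.

At the end of the step, with the open chain in hand, the reaction energy in electronic energy between the reactant and the product, each at its lowest located minimum at ωB97M-V/def2-TZVP//B3LYP-D3(BJ)/def2-SVP in the gas phase for the ethoxycarbonyl member, 21.1 kcal/mol, is higher than that for the ethyl member, 17.5 kcal/mol.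

One further pair of barriers belongs on the board beside the first: the barrier in electronic energy above the reactant at its lowest located minimum at B3LYP-D3(BJ)/def2-SVP in the gas phase for the ethyl member, 24.5 kcal/mol, is higher than that for the ethoxycarbonyl member, 23.2 kcal/mol.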